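`CCc1c(C)[nH][c:3](=O)[c:1]([NH:5][C:6](=[O:2])[CH3:7])c1Cc1cc(C)cc(C)c1`

The bond C6-N5 is the part that moves in this molecule: `CCc1c(C)[nH][c:3](=O)[c:1]([NH:5][C:6](=[O:2])[CH3:7])c1Cc1cc(C)cc(C)c1`. The motion is a rotation about the carbon-nitrogen bond of an N-aryl amide. Atom C6 belongs to an acetyl group and holds the carbonyl oxygen O2 and the methyl carbon C7. Atom N5 holds the hydrogen H5 and the ring carbon C1. The ring is a pyridinone of six atoms, and its ring nitrogen bears a hydrogen of its own. C1 lies between two ring carbons. On one flank stands C3, which carries the ring carbonyl oxygen and is bonded to the ring nitrogen. On the other flank stands a carbon carrying a benzyl group, whose methylene links to a benzene ring with two methyl groups. Beyond that carbon the pyridinone holds an ethyl group and then a methyl group. Both neighbours of C1 thereby carry substituents, and N5 sits between them. The neural network potential OrbMol v2 gave energies and geometries alike. The drawing leaves the course of the motion open. Which group on N5 faces O2 at each end, and how do the two groups stand at the top? What happens to the length of C6-N5 and to the bonds beside it? Does N5 keep one shape throughout? Does the pyridinone ring stay still while the acetyl group turns? What energy does the passage cost?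

At the outset C1 stands on the side of O2, and at the finish H5 does. The torsion angle O2-C6-N5-H5 goes from about -160° at the outset to 54° at the top and to about 0° at the finish. The torsion O2-C6-N5-C1 goes from about -20° at the outset to -69° at the top and to about -175° at the finish. At the top both groups on N5 lean toward O2, one on each face of the carbonyl plane. C6-N5 goes from 1.38 Å at the outset to 1.47 Å at the top and to 1.38 Å at the finish. C6-O2 reads 1.20 Å at the top, against 1.21 Å at the outset and 1.21 Å at the finish, and C6-C7 reads 1.49 Å at the top, against 1.51 Å at the outset and 1.51 Å at the finish. The angle sum at N5 is 347° at the outset, about 335° at the top and 360° at the finish. The potential learned to reproduce ωB97M-V/def2-TZVPD energies and forces. C1-N5 turns as well on the way: the departure from flat about C1-N5 moves from about 75° through about 35° at the top to about 60°. The scale is gas-phase electronic energy, and a barrier counts from the starting minimum. The turn of C6-N5 requires a barrier of 12.6 kcal/mol. Only one starting conformer was followed. The end lies 1.4 kcal/mol above the start. The same passage carries 11.2 kcal/mol for the reverse step. The bond can also turn with the nitrogen pyramid inverted; that saddle point was not computed.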